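In `N[C:5]1(/[C:4]([OH:7])=[CH:1]\O)CC1>>[H]/[O+:7]=[C-:4]/[CH:1](O)[C:5]1(N)CC1`, hydroxyl groups sit on both ends of a carbon-carbon double bond, and one of these ends also carries a cyclopropane ring, joined through a ring carbon that bears an amino group. What changes in this step is this: a carbon-carbon bond forms, a carbon-carbon bond breaks, a carbon-oxygen single bond becomes a double bond and a carbon-carbon double bond becomes a single bond; the class of this step holds steps that start from one molecule, taken from a public data set and computed anew, that share one pattern of such changes with it. The class takes in which changing bonds share an atom and leaves out all else in a structure; in size the members go up to 10 non-hydrogen atoms. In the reactant, C1 is the double-bond carbon that bears a hydrogen and a hydroxyl group. C4, the other double-bond carbon, bears O7, the oxygen of the other hydroxyl group, and is bonded to C5. C5 is the substituted ring carbon: its two ring neighbours are methylene carbons, and the amino group is its fourth substituent. C4 is the centre of the labelled set, bonded to each of the other three atoms. C5-C4 breaks and C5-C1 forms, so the ring is attached to C1 in the product. At the saddle point C1, C4 and C5 form a three-membered ring, and O7 lies outside it. C4-O7 rises to a double bond and C4-C1 drops to a single bond. In the product, C1 bears a hydrogen, its hydroxyl group, C4 and C5. C4 has no hydrogen, is bonded to C1 and O7, and is drawn with a formal negative charge. O7 is drawn with a formal positive charge and bears one hydrogen. Measured from the minimum at the reactant end of the path, the two barriers share one level, B3LYP-D3(BJ)/def2-SVP, which also gave geometries and harmonic frequencies; the gas counts as ideal, 1 atm, 298.15 K; in this class one molecule passes through the saddle point. From electronic to Gibbs free energy a barrier adds three changes: zero-point energy, thermal enthalpy, and entropy times minus the temperature. This step's barrier is 68.5 kcal/mol in electronic energy and 67.5 kcal/mol in free energy: a correction of -1.0 kcal/mol. 65 steps of the class are counted: their median correction is -1.3 kcal/mol, and four of five run from -2.2 kcal/mol to -0.6 kcal/mol; this step's correction lies inside that range. To estimate a further step of this class, take 1.3 kcal/mol off its electronic barrier and expect to be within 0.9 kcal/mol, as for at least four in five counted steps. Applied here the rule yields 67.2 kcal/mol, the calculation 67.5 kcal/mol; that leaves 0.3 kcal/mol, which is inside the margin.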